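Look first at what sits on the ring of `O=C1CC(Cl)C1`: one ring carbon carries a carbonyl oxygen, the carbon across from it carries a chlorine and a hydrogen, and the two carbons between them are plain methylene groups. Here is the whole step with its labels: `O=[C:1]1[CH2:9][C@@H:6](Cl)[CH2:5]1>>O=[C:1]=[CH2:9].Cl[CH:6]=[CH2:5]`.

Where does each group stand, by label? The carbonyl oxygen sits on C1, the chlorine sits on C6, and C5 and C9 are the two methylene carbons, each bonded to both C1 and C6. You can walk round the ring as drawn, then, from C1 to C9, on to C6, on to C5 and back to C1: four carbons, four ring bonds.

Now read the right side of the arrow the same way. Which carbon goes with which partner? The ketene `[CH2:9]=[C:1]=O` holds C1 and C9 with the oxygen, and `[CH2:5]=[CH:6]Cl` holds C6 and C5 with the chlorine. So the ring comes apart across two opposite bonds. C9-C6 breaks. C5-C1 breaks. Count what the drawing gives you: two bonds break, and no bond forms between atoms that were apart.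

What happens to the two links that remain? C9-C1 rises to a double bond, and C6-C5 rises to a double bond. That leaves C1 with double bonds to both the oxygen and C9. Do any hydrogens have to travel? None do: C9 and C5 keep two each, C6 keeps its one, and C1 has none at either end of the arrow. The chlorine stays on C6 throughout the drawing, and C5 becomes the methylene end of the vinyl chloride.

So you have one ring, two small molecules, and a pass between them. How high is that pass?

Each number in a solvent rests on single points at the gas-phase geometries, in electronic energy at B3LYP-D3(BJ)/def2-SVP, and is set against the gas phase; the barrier is counted from the minimum at the reactant end of the path; up to 0.5 kcal/mol counts as about the same. For this cleavage of the ring the calculation gives a barrier of 51.4 kcal/mol in the gas phase. Acetonitrile lowers the barrier by 1.9 kcal/mol in the conductor-like model and lowers it by 0.3 kcal/mol in SMD: the second counts as about the same as in the gas phase. Toluene lowers the barrier by 0.9 kcal/mol in the conductor-like model and raises it by 0.8 kcal/mol in SMD. In the conductor-like model the barrier comes out 1.0 kcal/mol lower in acetonitrile than in toluene. The charges are IAO charges. The labelled atoms are the ring carbons as drawn, C1, C9, C6 and C5: C9-C6 and C5-C1 break, and C9-C1 and C6-C5 rise to double bonds. At the transition state the labelled atoms bear about as much charge, signs aside, as at the reactant end of the path. Of every 100 steps computed alike whose labelled atoms bear about as much charge, signs aside, at the transition state, acetonitrile in the conductor-like model lowers the barrier in 51, leaves it about the same in 33 and raises it in 16: this step is one of the 51 with the lower barrier; in SMD acetonitrile leaves this step's barrier about the same.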